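`C/[CH:4]=[CH:9]/[N-:8][N+:7]#[C:2]c1ccccc1Cl`

Note to self: read the drawing properly this time. C2 carries a benzene ring with a chlorine on the ortho carbon, and C2 sits in a triple bond to N7. N7 bears the formal plus charge, and its neighbour N8 bears the formal minus charge. N8 is joined to C9, which carries one hydrogen and is double-bonded to C4. C4 carries a methyl group and one hydrogen. The double bond is drawn trans, with the methyl group on C4 and N8 on C9 on opposite sides. So the open chain runs C2, N7, N8, C9, C4, and its two ends are the atoms to watch.

The reaction as drawn: `C/[CH:4]=[CH:9]/[N-:8][N+:7]#[C:2]c1ccccc1Cl>>C[C@H:4]1[CH:9]=[N:8][N:7]=[C:2]1c1ccccc1Cl`.

The step drawn here, read from left to right, is a 1,5-electrocyclisation of an N-vinyl nitrile imine.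

Now read the two sides against each other. C2-C4 is the one new bond. The product holds a five-membered ring with two nitrogens side by side. N7, N8 and C9 keep their neighbours; only C2 and C4 gain one. N8-C9 rises to a double bond, and C9-C4 drops to a single bond. C2-N7 is drawn triple on the left and double on the right. Neither N7 nor N8 carries a formal charge in the product. C4 is a stereocentre there, with its methyl group and hydrogen, and C2 keeps the chlorinated benzene ring.

For these notes, the setting, unless another is named: electronic energy, B3LYP-D3(BJ)/def2-SVP, the gas phase, with a barrier measured from the minimum at the reactant end of the path. For C2-C4 and the other bonds, the bond orders are of Wiberg's kind, in the IAO basis.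

Take C2-C4 on the way up. 26% of the way along the stretch of the path in which the bonds change, the electronic energy at B3LYP-D3(BJ)/def2-SVP in the gas phase lies 17.8 kcal/mol above the minimum at the reactant end of the path; C2-C4 measures 2.50 Å (bond order 0.24).

Where does the transition state lie? The transition state is reached at 34% of the stretch of the path in which the bonds change.

How high is it? The climb comes out as a barrier of 18.2 kcal/mol above the minimum at the reactant end of the path, in electronic energy at B3LYP-D3(BJ)/def2-SVP in the gas phase. Beside it stands a barrier of 13.8 kcal/mol above the minimum at the reactant end of the path, in electronic energy at ωB97M-V/def2-TZVP//B3LYP-D3(BJ)/def2-SVP in the gas phase.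

How far has C2-C4 come at the transition state? At the transition state the forming bond stands at 27% of its change in bond order; under 40% counts as early and over 60% as late, so it is early; the per cent of the stretch measures something else, the place on the way.

And where on the stretch does C2-C4 reach the middle of its change? C2-C4 reaches half of its change at 51% of the stretch of the path in which the bonds change.

The path runs in one stage.

Now look at C2-C4 once more, on the other side of the transition state. 98% of the way along the stretch of the path in which the bonds change, the electronic energy at B3LYP-D3(BJ)/def2-SVP in the gas phase lies 11.3 kcal/mol below the minimum at the reactant end of the path; C2-C4 measures 1.67 Å (bond order 0.93). From the point at 98% of that stretch the energy has 18.8 kcal/mol yet to fall to the minimum at the product end of the path. The step as a whole carries a reaction energy of -30.1 kcal/mol between the minima at the two ends of the path, in electronic energy at B3LYP-D3(BJ)/def2-SVP in the gas phase. On the same geometries the more reliable ωB97M-V/def2-TZVP gives this step a reaction energy of -45.2 kcal/mol.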